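Start with the drawing, and with the groups on the reacting atoms: `COC[C-:8]([N+:5]#[C:7]C)[C:2](C)=[O:4]>>COC[c:8]1[n:5][c:7](C)[o:4][c:2]1C`. As drawn, from left to right, this step is a ring closure of a C-acyl nitrile ylide to an oxazole. What do you see at C8? It carries the formal minus charge, and it bears a methoxymethyl group, N5 and the carbonyl carbon C2. Next to it, N5 carries the formal plus charge and is triply bonded to C7, and C7 bears a methyl group. And C2? It bears a methyl group of its own and a double bond to O4, which makes it the carbon of an acetyl group. You are looking at one open chain, with O4 and C7 as its two free reacting ends. Which bond is new? C7-O4 forms and closes the ring. C2-O4 drops to a single bond. C8-C2 rises to a double bond. C7-N5, a triple bond in the reactant, is drawn as a double bond in the product. What do you have at the end? A neutral five-membered ring, in which O4 bears C2 and C7, C7 bears the methyl group and a double bond to N5, and C8 bears the methoxymethyl group. The two barriers told here count from the reactant at its lowest located minimum; in this class one molecule passes through the saddle point; all at B3LYP-D3(BJ)/def2-SVP, geometries and harmonic frequencies too, as an ideal gas at 298.15 K and 1 atm. From electronic to Gibbs free energy a barrier adds three changes: zero-point energy, thermal enthalpy, and entropy times minus the temperature. A correction of +1.0 kcal/mol leads from this step's barrier of 2.2 kcal/mol in electronic energy to 3.2 kcal/mol in free energy. By itself the entropy term is +1.8 kcal/mol: on one molecule's way to the saddle point, translation and nearly all rotation stay as they were. The median of the corrections over 54 counted steps of this class is +0.9 kcal/mol; between 0.0 kcal/mol and +1.6 kcal/mol lie four of five; the step told here lies inside that range. With only the electronic barrier of a further step in hand: add 0.9 kcal/mol, keep 0.9 kcal/mol as margin; at least four of five counted steps lay inside. Here: 3.1 kcal/mol by the sum, 3.2 kcal/mol by the calculation: 0.1 kcal/mol apart, inside the margin.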